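`COc1ccc[n:3][c:8]1[N:5]=[N+:1]=[N-:4]`

Note to self: read the drawing before touching any energy. The azide group sits on C8, and C8 is the ring carbon bonded to the ring nitrogen N3. The methoxy group sits on the other ring carbon next to C8. Along the azide chain, N5 is bonded to C8, N1 is the central nitrogen and N4 is the free end. As drawn, N1 carries the formal plus and N4 the formal minus. The whole step: `COc1ccc[n:3][c:8]1[N:5]=[N+:1]=[N-:4]>>COc1ccc[n:3]2[c:8]1[n:5][n:1][n:4]2`. Read across the arrow, N3-N4 forms and is the one new bond, and no bond breaks as drawn. The product has a five-membered ring fused to the six-membered one, and the formal charges are gone.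

As drawn, from left to right, this step is an azide-tetrazole ring closure.

The forecaster reasoned that the main cost should be bending the azide so that N4 can reach N3. It argued that the methoxy group would make N3 a better nucleophile and N4 a poorer electrophile. It judged that these two effects would roughly cancel. The forecaster concluded that the closure should come easily. For the end point, the forecaster reasoned that the new bond and the tetrazole ring should outweigh giving up the cumulated azide system. It expected the closed form to lie below the open azide.

Convention to keep in mind from here on: barriers are counted from the reactant at its lowest located minimum; unless something else is named they are given in electronic energy, in the gas phase, at ωB97M-V/def2-TZVP//B3LYP-D3(BJ)/def2-SVP. The closure faces a barrier of 20.9 kcal/mol in electronic energy above the reactant at its lowest located minimum at ωB97M-V/def2-TZVP//B3LYP-D3(BJ)/def2-SVP in the gas phase. The blind forecast of 14.0 kcal/mol for the barrier in electronic energy above the reactant at its lowest located minimum at ωB97M-V/def2-TZVP//B3LYP-D3(BJ)/def2-SVP in the gas phase lies 6.9 kcal/mol under the calculated value.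

Next, the geometries stay put and the energy method changes. Keeping the structures of the saddle point and of the minima on both sides as B3LYP-D3(BJ)/def2-SVP gave them, the barrier in electronic energy above the reactant at its lowest located minimum in the gas phase is 20.0 kcal/mol at B3LYP-D3(BJ)/def2-SVP, 20.8 kcal/mol at B3LYP-D3(BJ)/def2-TZVP, 23.0 kcal/mol at M06-2X/6-311+G(d,p) and 20.9 kcal/mol at ωB97M-V/def2-TZVP. Two shifts go in my notes. In electronic energy in the gas phase, the change from B3LYP-D3(BJ)/def2-SVP to B3LYP-D3(BJ)/def2-TZVP//B3LYP-D3(BJ)/def2-SVP moves the barrier, counted from the reactant at its lowest located minimum, by 0.8 kcal/mol, which counts as about the same. In electronic energy in the gas phase, the change from B3LYP-D3(BJ)/def2-SVP to M06-2X/6-311+G(d,p)//B3LYP-D3(BJ)/def2-SVP raises the barrier, counted from the reactant at its lowest located minimum, by 3.0 kcal/mol.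

Now where the step leads. The calculation has a reaction energy in electronic energy between the minima at the two ends of the path at B3LYP-D3(BJ)/def2-SVP in the gas phase that comes to -2.9 kcal/mol. The closure shows a reaction energy in electronic energy between the minima at the two ends of the path at ωB97M-V/def2-TZVP//B3LYP-D3(BJ)/def2-SVP in the gas phase that comes to -8.2 kcal/mol. The step also has a reaction energy in electronic energy between the separate, relaxed molecules of the two sides at ωB97M-V/def2-TZVP//B3LYP-D3(BJ)/def2-SVP in the gas phase that comes to -6.0 kcal/mol. The blind forecast of -5.0 kcal/mol for the reaction energy in electronic energy between the separate, relaxed molecules of the two sides at ωB97M-V/def2-TZVP//B3LYP-D3(BJ)/def2-SVP in the gas phase lies 1.0 kcal/mol over the calculated value and counts as a hit.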